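A: Start from `NC(=O)/[CH:4]=[CH:8]/COC/[CH:2]=[CH:1]/[CH:9]=[CH2:5]`. The carboxamide group sits on C4, one end of the C4-C8 double bond. C8 carries the methylene that leads through the ether oxygen to a second methylene on C2. C2, C1, C9 and C5 are a butadiene chain, and C5 is a plain methylene end.

B: What must change to reach `NC(=O)[C@H:4]1[CH2:5][CH:9]=[CH:1][C@H:2]2COC[C@@H:8]21`?

A: C5-C4 forms and C2-C8 forms. C9-C1 rises to a double bond. C5-C9 drops to a single bond, C1-C2 drops to a single bond, and C4-C8 drops to a single bond. The product as drawn has a six-membered carbocycle fused to a five-membered ring that holds the oxygen.

B: How high would one put the climb from the drawing alone?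

A: The forecaster reasoned that the carboxamide group would help the alkene somewhat through its conjugation. It reasoned that the bare diene would give no help, and that the tether would charge a price on the way to the required geometry. The ether oxygen was thought to bias the chain mildly. The barrier was therefore expected in the usual range for such a cycloaddition.

B: And the energy of reaction?

A: The forecaster argued that trading two pi bonds for two sigma bonds should release much energy. It expected the lost conjugation of the amide and the fused bicycle to take some of that back.

B: Then fix the convention.

A: For what comes next, barriers are counted from the reactant at its lowest located minimum; unless something else is named they are given in electronic energy, in the gas phase, at ωB97M-V/def2-TZVP//B3LYP-D3(BJ)/def2-SVP. For the trans saddle point, with the amide carbonyl group s-cis to the C4-C8 double bond, the calculation gives a barrier in electronic energy above the reactant at its lowest located minimum at ωB97M-V/def2-TZVP//B3LYP-D3(BJ)/def2-SVP in the gas phase that comes to 23.0 kcal/mol.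

B: The height, then.

A: The blind forecast of 25.0 kcal/mol for the barrier in electronic energy above the reactant at its lowest located minimum at ωB97M-V/def2-TZVP//B3LYP-D3(BJ)/def2-SVP in the gas phase came out 2.0 kcal/mol too high, which counts as a hit.

B: Is that the only starting point for the count?

A: There is another one: the same saddle point has a barrier in electronic energy above the minimum at the reactant end of the path at ωB97M-V/def2-TZVP//B3LYP-D3(BJ)/def2-SVP in the gas phase that comes to 19.9 kcal/mol.

B: What do the other levels make of these geometries?

A: Side by side: with the saddle point and the minima on both sides kept as optimised at B3LYP-D3(BJ)/def2-SVP, the barrier in electronic energy above the reactant at its lowest located minimum in the gas phase comes to 18.5 kcal/mol at B3LYP-D3(BJ)/def2-SVP, 21.4 kcal/mol at B3LYP-D3(BJ)/def2-TZVP, 22.7 kcal/mol at M06-2X/def2-TZVP, 23.5 kcal/mol at ωB97X-D/6-311+G(d,p) and 23.0 kcal/mol at ωB97M-V/def2-TZVP. Against the geometry's own level, in electronic energy in the gas phase, the change from B3LYP-D3(BJ)/def2-SVP to B3LYP-D3(BJ)/def2-TZVP//B3LYP-D3(BJ)/def2-SVP raises the barrier, counted from the reactant at its lowest located minimum, by 2.9 kcal/mol. Next, in electronic energy in the gas phase, the change from B3LYP-D3(BJ)/def2-SVP to M06-2X/def2-TZVP//B3LYP-D3(BJ)/def2-SVP raises the barrier, counted from the reactant at its lowest located minimum, by 4.2 kcal/mol. Then, in electronic energy in the gas phase, the change from B3LYP-D3(BJ)/def2-SVP to ωB97X-D/6-311+G(d,p)//B3LYP-D3(BJ)/def2-SVP raises the barrier, counted from the reactant at its lowest located minimum, by 5.0 kcal/mol.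

B: That leaves the two sides of the equation.

A: The computed result is a reaction energy in electronic energy between the separate, relaxed molecules of the two sides at ωB97M-V/def2-TZVP//B3LYP-D3(BJ)/def2-SVP in the gas phase that comes to -35.8 kcal/mol. On this quantity, the blind forecast of -36.0 kcal/mol for the reaction energy in electronic energy between the separate, relaxed molecules of the two sides at ωB97M-V/def2-TZVP//B3LYP-D3(BJ)/def2-SVP in the gas phase came out 0.2 kcal/mol too low, which counts as a hit.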